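Notes for later: start from what sits on the reacting atoms as drawn. Drawn reaction: `C[CH2:3][OH:1].Fc1cc(F)cc([N:8]=[CH2:7])c1>>C[CH:3]=[O:1].Fc1cc(F)cc([NH:8][CH3:7])c1`. Both sides show two separate molecules. On the alcohol, C3 carries a methyl group, H3 and O1, and O1 carries H1. On the imine, C7 is a methylene end doubly bonded to N8, and N8 sits on a benzene ring with two fluorine atoms, each meta to N8. Two bonds form, H3-C7 and H1-N8, and two break, H3-C3 and O1-H1. So H1 travels from O1 to N8, and H3 travels from C3 to C7. C3-O1 rises to a double bond and C7-N8 drops to a single bond.

As drawn, from left to right, this step is an uncatalysed transfer of two hydrogens from an alcohol to an imine.

With no catalyst or metal present, the hydride would have to move between two carbons with nothing to stabilise the developing charge separation. The forecaster reasoned that this should make the barrier high. The forecaster pictured the hydroxyl hydrogen already pointing at N8 in the complex, so H1-N8 should form ahead of H3-C7. The hydride motion would be the harder, later one. The forecaster thought proton and hydride motions uncoupled, so the path should show two stages rather than one smooth event. It reasoned that the alcohol oxidation should roughly balance the imine reduction, so the transition state should be central.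

On to the calculation. What follows is electronic energy at B3LYP-D3(BJ)/def2-SVP in the gas phase, with each barrier counted from the complex of the two partners, wherever nothing else is named. The charges are IAO charges and the bond orders are of Wiberg's kind, in the IAO basis.

The atoms to watch are H3 and H1. In the calculation, the point at 1% of the stretch of the path in which the bonds change has an electronic energy at B3LYP-D3(BJ)/def2-SVP in the gas phase of 10.0 kcal/mol above the complex of the two partners, with 1.96 Å for H3-C7 (bond order 0.05), 1.68 Å for H1-N8 (0.13), 1.11 Å for H3-C3 (0.89), 0.98 Å for O1-H1 (0.75).

Where does the transition state lie? 52% of the stretch of the path in which the bonds change lies before the transition state. And what surrounds H3 and H1 up there? The point at 52% of the stretch of the path in which the bonds change has an electronic energy at B3LYP-D3(BJ)/def2-SVP in the gas phase of 27.6 kcal/mol above the complex of the two partners, with 1.50 Å for H3-C7 (bond order 0.36), 1.19 Å for H1-N8 (0.53), 1.28 Å for H3-C3 (0.57), 1.28 Å for O1-H1 (0.36). The blind forecast that the transition state would be central holds: at the transition state the four forming and breaking bonds stand, on average, at 48% of their change in bond order; under 40% counts as early and over 60% as late, so it is central; the per cent of the stretch measures something else, the place on the way.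

How high is that saddle point? The calculation gives a barrier that comes to 33.7 kcal/mol above the complex of the two partners, in electronic energy at ωB97M-V/def2-TZVP//B3LYP-D3(BJ)/def2-SVP in the gas phase. The path's own figure is a barrier that comes to 27.6 kcal/mol above the complex of the two partners, in electronic energy at B3LYP-D3(BJ)/def2-SVP in the gas phase. The blind forecast of 34.0 kcal/mol for the barrier in electronic energy above the complex of the two partners at B3LYP-D3(BJ)/def2-SVP in the gas phase was 6.4 kcal/mol too high.

Do the bonds change together or one after the other? The blind forecast that the path would run in two stages does not hold: along the path the bonds change in one stage.

On the imine side, H1-N8 is half changed at 49% of the stretch of the path in which the bonds change, and H3-C7 is half changed at 59% of that stretch. The blind forecast that H1-N8 would change before H3-C7 along the path has the numbers leaning in its favour: they put H1-N8 ahead, though not by enough on every measure for a firm call.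

Now H3 and H1 once more. In the computed path, the point at 98% of the stretch of the path in which the bonds change has an electronic energy at B3LYP-D3(BJ)/def2-SVP in the gas phase of 4.1 kcal/mol above the complex of the two partners, with 1.11 Å for H3-C7 (bond order 0.87), 1.02 Å for H1-N8 (0.82), 1.85 Å for H3-C3 (0.07), 1.69 Å for O1-H1 (0.07).

From the point at 98% of that stretch the energy has 18.6 kcal/mol yet to fall to the minimum at the product end of the path. The step carries a -14.5 kcal/mol reaction energy between the minima at the two ends of the path, in electronic energy at B3LYP-D3(BJ)/def2-SVP in the gas phase. At this level and between these minima, the step is more downhill than the rough balance of oxidation and reduction that the forecaster expected.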